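Which carbon of the triple bond in `C#CCc1ccccc1Cl` takes the sulfur when `CSO` adds to it?

Both routes begin with the same two molecules, `Clc1ccccc1C[C:4]#[CH:5]` and `C[S:9][OH:3]`. Read your question in atoms. The triple bond C4-C5 has two different ends: C5 carries one hydrogen, and C4 carries the methylene group that leads to the chlorinated ring. In the sulfur molecule, S9 carries a methyl group and O3, and O3 carries H3. In each route the O3-H3 bond breaks, and S9 and H3 go onto the two ends of the triple bond.

What differs is which end takes which atom. The sulfur at more substituted carbon path is drawn `Clc1ccccc1C[C:4]#[CH:5].C[S:9][OH:3]>>C[S@:9]([C:4](Cc1ccccc1Cl)=[CH2:5])=[O:3]`: C4-S9 forms and C5-H3 forms, giving `[CH2:5]=[C:4](Cc1ccccc1Cl)[S@@:9](C)=[O:3]`. There C5 is a methylene end with two hydrogens. The sulfur at less substituted carbon path is drawn `Clc1ccccc1C[C:4]#[CH:5].C[S:9][OH:3]>>C[S@:9](/[CH:5]=[CH:4]/Cc1ccccc1Cl)=[O:3]`: C5-S9 forms and C4-H3 forms, giving `C[S@@:9](=[O:3])/[CH:5]=[CH:4]/Cc1ccccc1Cl`. There C4 and C5 each carry one hydrogen. In both products C4-C5 is drawn as a double bond, and S9-O3 has gone from a single to a double bond.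

Three things stay open. How far have the new bonds come at each transition state? How high is each barrier? And what differs between the two transition states?

For the state of the bonds, bond orders are Wiberg bond orders in the IAO basis and charges are IAO charges, at B3LYP-D3(BJ)/def2-SVP. Take the route with sulfur going to C4. Here C5-H3 has covered 37% of the way to its product bond order at the transition state of the sulfur at more substituted carbon path, and C4-S9 has covered 46% of the way to its product bond order. For the hydrogen in transit, at the transition state of the sulfur at more substituted carbon path, O3-H3 and C5-H3 are about equally far along.

Now the route with sulfur going to C5. On this route C4-H3 has covered 35% of the way to its product bond order at the transition state of the sulfur at less substituted carbon path, and C5-S9 has covered 48% of the way to its product bond order. For the same hydrogen, O3-H3 and C4-H3 are about equally far along at the transition state of the sulfur at less substituted carbon path.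

Next come the heights. Unless something else is named, barriers are counted from the separated molecules and given in electronic energy, in the gas phase, at ωB97M-V/def2-TZVP//B3LYP-D3(BJ)/def2-SVP. In the calculation, going from the sulfur at less substituted carbon path to the sulfur at more substituted carbon path lowers the barrier in electronic energy above the separated molecules at ωB97M-V/def2-TZVP//B3LYP-D3(BJ)/def2-SVP in the gas phase by 5.0 kcal/mol, from 15.9 kcal/mol to 10.9 kcal/mol. On your question, the sulfur at more substituted carbon path is favoured over the sulfur at less substituted carbon path, of the paths computed.

What of the products? The reaction energy in electronic energy between the separate, relaxed molecules of the two sides at ωB97M-V/def2-TZVP//B3LYP-D3(BJ)/def2-SVP in the gas phase on the sulfur at less substituted carbon path, -30.9 kcal/mol, and that on the sulfur at more substituted carbon path, -31.9 kcal/mol, are about the same.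

What, then, differs at the two transition states? The two paths are about the same in the share of its change in bond order that O3-H3 has made, the charge on O3 and the charge on H3, all at the transition state. The charges on the reacting carbons are the next place to look. Take the carbon receiving H3 and then the carbon receiving S9. On the route to C4 these are C5 with a charge of -0.36 e at the transition state of the sulfur at more substituted carbon path and C4 with a charge of -0.02 e. On the route to C5 they are C4 with a charge of -0.17 e at the transition state of the sulfur at less substituted carbon path and C5 with a charge of -0.22 e. At the sulfur itself, the charge on S9 at the transition state of the sulfur at less substituted carbon path, 0.64 e, is more positive than that at the transition state of the sulfur at more substituted carbon path, 0.61 e.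

Set beside the gap named above, the barrier in electronic energy above the separated molecules at B3LYP-D3(BJ)/def2-SVP in the gas phase on the sulfur at less substituted carbon path, 9.6 kcal/mol, is higher than that on the sulfur at more substituted carbon path, 4.2 kcal/mol.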